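In `C[N:5]([SiH3:4])[C:3](OC1CC1)=[O:2]>>C/[N:5]=[C:3](\OC1CC1)[O:2][SiH3:4]` the bond to make is Si4-O2 and the bond to break is Si4-N5. The step drawn here, read from left to right, is a 1,3-shift of a silyl group from nitrogen to oxygen. The reactant is a carbamate. Its nitrogen N5 carries a methyl group and the silyl group, whose silicon Si4 bears three hydrogens, and N5 is also bonded to the carbonyl carbon C3. C3 holds the carbonyl oxygen O2 and a second oxygen, and that second oxygen bears a cyclopropyl ring. In the product, Si4-N5 is gone and the new Si4-O2 bond makes O2 a silyl ether oxygen. N5-C3 rises to a double bond, and C3-O2 drops to a single bond. N5 now has the methyl group as its only substituent besides C3, while C3 bears two oxygens. The product is drawn with the methyl group on N5 cis to the cyclopropyloxy group on C3 and trans to O2.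

Electronic energies in the gas phase are used throughout; each reaction energy is taken between the reactant and the product, each at its lowest located minimum; the geometries come from B3LYP-D3(BJ)/def2-SVP and stay the same at both levels. This step's reaction energy is 10.2 kcal/mol at M06-2X/def2-TZVP and 11.0 kcal/mol at ωB97M-V/def2-TZVP: a shift of +0.8 kcal/mol. For this class (198 counted steps), the same change of level shifts the reaction energy by +0.9 kcal/mol in the median, by +0.5 kcal/mol to +1.4 kcal/mol in eight of ten; among those counted, this step lies inside that span. With a further step of this class in hand, add 0.9 kcal/mol to its reaction energy at M06-2X/def2-TZVP to estimate the one at ωB97M-V/def2-TZVP, allowing 0.5 kcal/mol, as far as that span reaches from the median; that margin is on the change of level alone. Applied to this step, the rule turns 10.2 kcal/mol into 11.1 kcal/mol (plus 0.9 kcal/mol); the value computed at ωB97M-V/def2-TZVP is 11.0 kcal/mol, 0.1 kcal/mol away, inside the margin.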